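We start with the bonds that have to be made and broken. On the board stands `C[C:3]#[N+:5][N-:4][C:9](C1OCCO1)=[CH2:8]>>C[C:3]1=[N:5][N:4]=[C:9](C2OCCO2)[CH2:8]1`, and C3-C8 is the one new bond, with none broken as drawn. Around it the drawing rearranges: C9-C8 drops to a single bond, N4-C9 rises to a double bond, and C3-N5 goes from triple to double. The step drawn here, read from left to right, is a 1,5-electrocyclisation of an N-vinyl nitrile imine.

Now let us look at what sits on the reacting chain. N5 bears a formal positive charge and N4 a formal negative one. C3 carries a methyl group, C9 carries a ring with two oxygens in it, and C8 is a methylene end. The product is a five-membered ring. So we have some questions for the calculation. How close are the two carbon ends at the saddle point? How far has each bond travelled there? Where does that place the saddle point between reactant and product?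

Take the distance. The optimised structure has C3-C8 measuring 2.39 Å at the transition state, set beside C3-C8 measuring 1.50 Å at the product end of the path.

Our yardstick for the bonds from here on: by bond order is meant the Wiberg bond order in the IAO basis, by charge the IAO charge, at B3LYP-D3(BJ)/def2-SVP. How far has the new bond come? C3-C8 stands at 27% of its change in bond order at the transition state, with a bond order of 0.33 for C3-C8. And the carbon-nitrogen link at C9, with its neighbour? The saddle point carries a bond order of 1.34 for N4-C9 and a bond order of 1.51 for C9-C8. Along the nitrogen end of the chain we find a bond order of 2.07 for C3-N5 and a bond order of 1.31 for N4-N5.

Does charge shift at the two carbon ends of the new bond on the way up? For one end the calculation has a charge of 0.02 e on C3 at the reactant end of the path beside a charge of 0.08 e on C3 at the transition state. For the other end we read a charge of -0.37 e on C8 at the reactant end of the path beside a charge of -0.38 e on C8 at the transition state.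

Where on the path are we, then? This is an early transition state. Does the path pass through an intermediate on the way to the ring? The path runs in one stage.

How high is the climb? For the energies, barriers are counted from the minimum at the reactant end of the path; unless something else is named they are given in free energy (harmonic, 1 M), in the gas phase, at ωB97M-V/def2-TZVP//B3LYP-D3(BJ)/def2-SVP. The calculation gives a barrier in free energy (harmonic, 1 M) above the minimum at the reactant end of the path at ωB97M-V/def2-TZVP//B3LYP-D3(BJ)/def2-SVP in the gas phase that comes to 15.3 kcal/mol. And where does the step end? We close the board with a -45.4 kcal/mol reaction energy in free energy (harmonic, 1 M) between the minima at the two ends of the path at ωB97M-V/def2-TZVP//B3LYP-D3(BJ)/def2-SVP in the gas phase.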